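Read as drawn, `C1CC1[N+:4](=[CH2:7])[O-:6].FC(F)(F)[C:8]#[CH:1]>>FC(F)(F)[C:8]1=[CH:1][O:6][N:4](C2CC2)[CH2:7]1` carries a cyclopropyl group on N4 and a trifluoromethyl group on C8. As drawn, from left to right, this step is a 1,3-dipolar cycloaddition of a nitrone to an alkyne. On the left, the nitrone has N4 with a formal positive charge, a double bond to the methylene carbon C7 and a single bond to O6, which bears the formal negative charge. The alkyne is a terminal one: C8 and C1 share the triple bond, C8 holds the trifluoromethyl group and C1 holds the one hydrogen. On the right stands a single neutral molecule, `FC(F)(F)[C:8]1=[CH:1][O:6][N:4](C2CC2)[CH2:7]1`, with a five-membered ring of C8, C1, O6, N4 and C7: one oxygen, one nitrogen and three carbons. Two bonds are new on this side: C7-C8, which joins the methylene carbon to the carbon bearing the trifluoromethyl group, and O6-C1, which joins the oxygen to the carbon bearing the hydrogen. No link between two atoms is gone on the product side. C7-N4 drops to a single bond, and C8-C1, triple on the left, is the ring's one double bond on the right. N4 and O6 carry no formal charge in the product. The two levels differ in how the energy is computed, not in the structures: the geometries are those of B3LYP-D3(BJ)/def2-SVP; each reaction energy is taken between the separate, relaxed molecules of the two sides; all energies are electronic energies in the gas phase. At B3LYP-D3(BJ)/def2-SVP this step's reaction energy is -58.6 kcal/mol; at B3LYP-D3(BJ)/def2-TZVP it is -52.0 kcal/mol; that is a shift of +6.6 kcal/mol. In this class, with 416 steps counted, the shift has a median of +7.6 kcal/mol, eight of ten from +6.4 kcal/mol to +8.9 kcal/mol; this step, one of those counted, lies inside that span. With a further step of this class in hand, add 7.6 kcal/mol to the value at B3LYP-D3(BJ)/def2-SVP, and the result estimates that step's reaction energy at B3LYP-D3(BJ)/def2-TZVP, with a margin of 1.3 kcal/mol (how far that span reaches from its median); that margin is on the change of level alone. On this step: -58.6 kcal/mol plus 7.6 kcal/mol gives -51.0 kcal/mol; the calculation at B3LYP-D3(BJ)/def2-TZVP has -52.0 kcal/mol, 1.0 kcal/mol away, inside the margin.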